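Let us start with what we have on the board: `C1CC([C:1]2([C:8](=[O:7])[N-:5][Cl:6])CCC2)C1>>C1CC([C:1]2([N:5]=[C:8]=[O:7])CCC2)C1.[Cl-:6]`. C1 is a carbon of a four-membered ring. Besides its two ring neighbours, it carries a second four-membered ring and the carbonyl carbon C8. C8 bears O7 by a double bond and is joined to N5. N5 holds the formal negative charge and the chlorine, Cl6. The step drawn here, read from left to right, is a Hofmann rearrangement of an N-haloamide anion to an isocyanate and a halide ion.

Now we count the changes. C1-N5 forms, and both C1-C8 and N5-Cl6 break, so C1 has to move from C8 over to N5 as the chlorine leaves as chloride. On the right, C8-N5 rises to a double bond. We have three questions for the calculation. In what sequence do the three bonds change? Does an intermediate interrupt the path? Where does the charge go?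

We begin with the geometry. The reactant has C1-C8 measuring 1.54 Å at the reactant end of the path and N5-Cl6 measuring 1.82 Å. The optimised transition state has lengths of 2.17 Å for C1-N5 and 1.73 Å for C1-C8 and 2.40 Å for N5-Cl6 at the transition state. How far has each bond come? The charges are IAO charges and the bond orders are of Wiberg's kind, in the IAO basis, at B3LYP-D3(BJ)/ma-def2-SVP (with p functions on hydrogen). C1-N5 has made 21% of its change in bond order at the transition state, C1-C8 has made 37% of its change in bond order, and N5-Cl6 has made 63% of its change in bond order. As for the sequence, along the path C1-N5 lags behind N5-Cl6, and along the path C1-C8 changes before C1-N5. N5-Cl6 is further along than C1-C8 at the transition state. Where does this point lie between the two ends? The transition state is central, and the path runs in one stage.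

Next we follow the electrons leaving nitrogen for chlorine. The starting anion has a charge of -0.53 e on N5 at the reactant end of the path and a charge of -0.16 e on Cl6. The saddle point has a charge of -0.34 e on N5 at the transition state and a charge of -0.70 e on Cl6.

How high is the climb to that point? Here the level is PBE0-D3(BJ)/def2-TZVP//B3LYP-D3(BJ)/ma-def2-SVP (with p functions on hydrogen) in a conductor-like polarizable continuum model of water, energies are told in electronic energy and a barrier is measured from the reactant at its lowest located minimum, save where something else is named; the geometries were optimised in that medium too. The calculation gives a 17.8 kcal/mol barrier at PBE0-D3(BJ)/def2-TZVP//B3LYP-D3(BJ)/ma-def2-SVP (with p functions on hydrogen) in a conductor-like polarizable continuum model of water, in electronic energy, above the reactant at its lowest located minimum. And where does the step end? It ends with a reaction energy of -39.7 kcal/mol at PBE0-D3(BJ)/def2-TZVP//B3LYP-D3(BJ)/ma-def2-SVP (with p functions on hydrogen) in a conductor-like polarizable continuum model of water, in electronic energy, between the separate, relaxed molecules of the two sides.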